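The question is how high the barrier of the step `CO[Si](OC)(OC)[C@@H:3]([O:8][CH:4]=[CH2:5])[CH:9]=[CH2:2]>>CO[Si](OC)(OC)/[CH:3]=[CH:9]/[CH2:2][CH2:5][CH:4]=[O:8]` stands and what its transition state looks like. As drawn, from left to right, this step is a Claisen-type [3,3]-sigmatropic rearrangement of an allyl vinyl or allyl aryl ether, sulfide or amine.

The forecaster could see the structures, the bonds that change, the level, the medium and what was asked. It could see no number of the calculation. The structures as drawn give this much. C3 carries the trimethoxysilyl group, O8 and C9, and C9 is double-bonded to C2. O8 is also joined to C4, and C4 is double-bonded to C5. The C5-C2 bond forms and the O8-C3 bond breaks. C4-O8 and C3-C9 each rise to a double bond, while C5-C4 and C9-C2 each drop to a single bond.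

The forecaster reasoned that C3 would take on allylic character and some positive charge as its bond to oxygen loosens. It reasoned that silicon on that carbon would tolerate this charge as a weak donor. It also thought that silicon would make the new double bond in the product stable. The forecaster expected a barrier below that of the bare allyl vinyl ether for these reasons. The forecaster judged the step clearly exothermic. That should place the transition state somewhat on the reactant side. The forecaster argued that reorganisation would be substantial in both partial bonds. It concluded that the transition state would be central. For the geometry, the forecaster pictured the forming carbon-carbon bond well stretched and the breaking carbon-oxygen bond only partly lengthened. It expected silicon on C3 to encourage charge separation toward the allyl side. The breaking bond should then be a little longer than in the parent case.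

Now the calculation, beginning with the geometry. The reacting atoms form a ring of six atoms, laid out as a chair. The optimised saddle point has a single imaginary frequency of 343i cm-1. For the forming bond, the product carries a C5-C2 distance of 1.55 Å at the product end of the path. The optimised saddle point has a C5-C2 distance of 2.50 Å at the transition state. The forecast of 2.25 Å for C5-C2 was 0.25 Å too short. The breaking bond starts out with an O8-C3 distance of 1.44 Å at the reactant end of the path. In the optimised structure comes an O8-C3 distance of 1.97 Å at the transition state. The forecast of 1.97 Å for O8-C3 was exactly right, which counts as a hit. In the motion across the saddle, C5-C2 makes up 52% of the stretching of the two forming and breaking bonds in the imaginary mode, and O8-C3 makes up 48% of the stretching of the two forming and breaking bonds in the imaginary mode.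

The next question is how far the bonds have come. The charges are IAO charges and the bond orders are of Wiberg's kind, in the IAO basis, at B3LYP-D3(BJ)/def2-SVP. The forming bond shows a C5-C2 bond order of 0.24 at the transition state, and the breaking bond shows an O8-C3 bond order of 0.42. The four remaining bonds of the ring show a C4-O8 bond order of 1.34, a C3-C9 bond order of 1.34 and a C5-C4 bond order of 1.58, and then a C9-C2 bond order of 1.60. C5-C2 has covered 25% of the way to its product bond order, and O8-C3 has covered 54% of the way to its product bond order. On average the two forming and breaking bonds stand at 40% of their change in bond order, with a synchronicity of 0.63 at the transition state. The blind forecast that the transition state would be central does not hold: the saddle point is early. Along the path O8-C3 changes before C5-C2, and along the path the bonds change in one stage.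

The energy remains to be answered. The level is ωB97M-V/def2-TZVP//B3LYP-D3(BJ)/def2-SVP in the gas phase and the energies are given in enthalpy, unless something else is named; a barrier is counted from the minimum at the reactant end of the path. The whole step comes with a reaction energy in enthalpy between the minima at the two ends of the path at ωB97M-V/def2-TZVP//B3LYP-D3(BJ)/def2-SVP in the gas phase that comes to -20.9 kcal/mol. For the climb itself, keeping the structures of the saddle point and of the minima on both sides as B3LYP-D3(BJ)/def2-SVP gave them, the barrier in enthalpy above the minimum at the reactant end of the path in the gas phase is 20.3 kcal/mol at B3LYP-D3(BJ)/def2-SVP, 19.0 kcal/mol at B3LYP-D3(BJ)/6-31G(d), 27.5 kcal/mol at M06-2X/6-31G(d), 23.6 kcal/mol at PBE0-D3(BJ)/def2-TZVP and 27.2 kcal/mol at ωB97M-V/def2-TZVP. The blind forecast of 26.0 kcal/mol for the barrier in enthalpy above the minimum at the reactant end of the path at ωB97M-V/def2-TZVP//B3LYP-D3(BJ)/def2-SVP in the gas phase was 1.2 kcal/mol too low, which counts as a hit.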